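`COC/[C:2](=[C:6](\C)[CH-:8][N+:10]#[C:9]C)[CH3:1]`

H1-C9 has to form and H1-C1 has to break in `COC/[C:2](=[C:6](\C)[CH-:8][N+:10]#[C:9]C)[CH3:1]>>COC[C:2](/[C:6](C)=[CH:8]\[N:10]=[CH:9]\C)=[CH2:1]`. The step drawn here, read from left to right, is a [1,6] shift of hydrogen from a methyl group, cis to the dipole on the far carbon of the vinyl group, to the nitrile carbon of a C-vinyl nitrile ylide, giving a 2-azatriene.

Let me read the drawing step by step. H1 leaves C1, the methyl carbon on C2, and ends up on C9, the nitrile carbon bonded to N10. I count along the chain: C1, C2, C6, C8, N10, C9. That makes six atoms. C1-C2 rises to a double bond, and C1 becomes a methylene end. C2-C6 drops to a single bond. C6-C8 rises to a double bond. N10 is bonded to C8 and C9 on both sides of the arrow, and C9-N10 drops from a triple to a double bond. The formal charges on C8 and N10 are gone in the product. C2 keeps its methoxymethyl group, C6 keeps its methyl group, and C9 keeps its own methyl group.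

Now the structures behind the energies. The saddle point and the minima on both sides were optimised at B3LYP-D3(BJ)/def2-SVP in the gas phase. Every other level here is a single point on those geometries.

So my questions are plain. What does each of the other levels do to the barrier? Which way does each shift go, and by how much? What is the barrier at each level? And what is the reaction energy at each?

I need the ground rule for the energies. Energies are given in electronic energy at B3LYP-D3(BJ)/def2-SVP in the gas phase and a barrier is counted from the reactant at its lowest located minimum, unless something else is named.

I take the two levels that share a basis set, then the two others. The basis set is swapped, and nothing else changes. With B3LYP-D3(BJ)/def2-SVP as the reference, B3LYP-D3(BJ)/6-31G(d)//B3LYP-D3(BJ)/def2-SVP moves the barrier, counted from the reactant at its lowest located minimum, by no more than 0.2 kcal/mol, in electronic energy in the gas phase: the two values count as about the same. Now I keep that basis set and take the dispersion term away. With B3LYP-D3(BJ)/def2-SVP as the reference, B3LYP/6-31G(d)//B3LYP-D3(BJ)/def2-SVP gives a barrier, counted from the reactant at its lowest located minimum, that is 3.4 kcal/mol higher, in electronic energy in the gas phase. The third level has a new method and a new basis set. With B3LYP-D3(BJ)/def2-SVP as the reference, PBE0-D3(BJ)/def2-TZVP//B3LYP-D3(BJ)/def2-SVP moves the barrier, counted from the reactant at its lowest located minimum, by no more than 0.4 kcal/mol, in electronic energy in the gas phase: the two values count as about the same. The fourth has its own method and basis set too. With B3LYP-D3(BJ)/def2-SVP as the reference, ωB97X-D/6-311+G(d,p)//B3LYP-D3(BJ)/def2-SVP gives a barrier, counted from the reactant at its lowest located minimum, that is 1.6 kcal/mol higher, in electronic energy in the gas phase.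

Now the barriers themselves, in the same order, starting from the reference. The calculation gives a barrier of 10.3 kcal/mol at B3LYP-D3(BJ)/def2-SVP in the gas phase, in electronic energy, above the reactant at its lowest located minimum. Next comes a barrier of 10.1 kcal/mol at B3LYP-D3(BJ)/6-31G(d)//B3LYP-D3(BJ)/def2-SVP in the gas phase, in electronic energy, above the reactant at its lowest located minimum. Then I have a barrier of 13.7 kcal/mol at B3LYP/6-31G(d)//B3LYP-D3(BJ)/def2-SVP in the gas phase, in electronic energy, above the reactant at its lowest located minimum. The third level brings a barrier of 10.7 kcal/mol at PBE0-D3(BJ)/def2-TZVP//B3LYP-D3(BJ)/def2-SVP in the gas phase, in electronic energy, above the reactant at its lowest located minimum. The fourth brings a barrier of 11.9 kcal/mol at ωB97X-D/6-311+G(d,p)//B3LYP-D3(BJ)/def2-SVP in the gas phase, in electronic energy, above the reactant at its lowest located minimum.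

Now the reaction energies, in that order again. The reference has a -24.6 kcal/mol reaction energy at B3LYP-D3(BJ)/def2-SVP in the gas phase, in electronic energy, between the reactant and the product, each at its lowest located minimum. Next stands a -25.8 kcal/mol reaction energy at B3LYP-D3(BJ)/6-31G(d)//B3LYP-D3(BJ)/def2-SVP in the gas phase, in electronic energy, between the reactant and the product, each at its lowest located minimum. After it I write down a -25.2 kcal/mol reaction energy at B3LYP/6-31G(d)//B3LYP-D3(BJ)/def2-SVP in the gas phase, in electronic energy, between the reactant and the product, each at its lowest located minimum. Then comes a -24.7 kcal/mol reaction energy at PBE0-D3(BJ)/def2-TZVP//B3LYP-D3(BJ)/def2-SVP in the gas phase, in electronic energy, between the reactant and the product, each at its lowest located minimum. I close the list with a -26.8 kcal/mol reaction energy at ωB97X-D/6-311+G(d,p)//B3LYP-D3(BJ)/def2-SVP in the gas phase, in electronic energy, between the reactant and the product, each at its lowest located minimum.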